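What the forecaster could see was the pair of drawn structures, `C/[C:9](O)=[C:3](/O)[C@H:4](O)[CH:5]=O` and `C[C@@:9](O)([CH:5]=O)/[C:3](O)=[CH:4]\O`, the list of bonds that change, and the level and medium for which a figure was wanted. What it could not see was any number from the calculation: no geometry of the saddle point, no energy, no bond order.

The structures themselves say this much. In the reactant the formyl carbon C5 is bonded to C4, which also carries a hydroxyl group and a hydrogen. C4 is joined to C3, and C3 is doubly bonded to C9, which bears a hydroxyl and a methyl group. In the product C5 stands on C9. The C4-C5 bond breaks and the C9-C5 bond forms. C4-C3 rises to a double bond, and C3-C9 drops to a single bond. The reacting atoms C5, C4, C3 and C9 make up a ring of four atoms at the transition state.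

The forecaster pictured the formyl carbon bridging the three-carbon frame, partly bound to each terminus. It reasoned that such a transfer should be costly, because the migrating carbon would have to keep both partners at long distance at once. The forecaster thought that the carbonyl of the formyl group could take up electron density, and that the hydroxyl groups would feed density into the three-carbon frame. It expected this help to reduce the cost of the partial cleavage. The forecaster argued that the gas phase would offer no partner to take or give a proton, so the barrier was expected to stay considerable all the same. As to geometry, the forecaster judged the two termini to be alike in their substituents, and it judged the two end states to be of like stability. From this balance it expected a saddle point of central position. The two partial bonds to C5 should then be of almost equal length, each expected to be stretched well beyond a normal single bond.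

The geometry comes before the energy. On the way from the reactant, C5 starts from a C4-C5 distance of 1.52 Å at the reactant end of the path. In the optimised saddle point the forming contact shows a C9-C5 distance of 1.85 Å at the transition state. For this contact, the forecast of 2.15 Å for C9-C5 came out 0.30 Å too long. The bond being given up shows a C4-C5 distance of 1.87 Å. The forecast of 2.10 Å for C4-C5 came out 0.23 Å too long.

How far the two bonds have come is a matter of bond orders, and a convention is needed for them: the charges are IAO charges and the bond orders are of Wiberg's kind, in the IAO basis, at B3LYP-D3(BJ)/def2-SVP. The saddle point has C9-C5 with a bond order of 0.54 at the transition state and C4-C5 with a bond order of 0.55. Across the pair, on average the two forming and breaking bonds stand at 50% of their change in bond order. On the position along the path, the blind forecast that the transition state would be central holds: the transition state is central.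

The remaining question is the height of the saddle point. The convention for the energies is as follows: the level is ωB97M-V/def2-TZVP//B3LYP-D3(BJ)/def2-SVP in the gas phase and the energies are given in electronic energy, unless something else is named; a barrier is counted from the minimum at the reactant end of the path. The end states are separated by a 3.7 kcal/mol reaction energy in electronic energy between the minima at the two ends of the path at ωB97M-V/def2-TZVP//B3LYP-D3(BJ)/def2-SVP in the gas phase. At this level, these two minima lie further apart in energy than the forecast of like stability suggested. Two other functionals were applied to the same geometries; the first of them yields a barrier of 49.4 kcal/mol in electronic energy above the minimum at the reactant end of the path at B3LYP-D3(BJ)/def2-SVP in the gas phase. The second yields a barrier of 49.9 kcal/mol in electronic energy above the minimum at the reactant end of the path at M06-2X/def2-TZVP//B3LYP-D3(BJ)/def2-SVP in the gas phase. The migration of C5 then carries a barrier of 50.9 kcal/mol in electronic energy above the minimum at the reactant end of the path at ωB97M-V/def2-TZVP//B3LYP-D3(BJ)/def2-SVP in the gas phase. Against that figure, the blind forecast of 41.0 kcal/mol for the barrier in electronic energy above the minimum at the reactant end of the path at ωB97M-V/def2-TZVP//B3LYP-D3(BJ)/def2-SVP in the gas phase came out 9.9 kcal/mol too low.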